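`C[c:2]1o[c:7](C)[cH:4][cH:1]1.FC(F)[CH:3]=[O:5]`

Start with what the drawings show. The furan `C[c:2]1[cH:1][cH:4][c:7](C)o1` carries a methyl group on each of C2 and C7, the two ring carbons that take on new bonds, and this partner stays the same throughout. The other partner is an aldehyde. The group that varies sits on its carbonyl carbon C3, itself an atom that gains a bond. In `[O:5]=[CH:3]C(F)F` that group is difluoromethyl, a carbon with two fluorines and a hydrogen. In `[O:5]=[CH:3]c1ncco1` it is oxazol-2-yl, a ring joined to C3 through the ring carbon between its nitrogen and its oxygen. As drawn for the difluoromethyl member, the reaction is `C[c:2]1o[c:7](C)[cH:4][cH:1]1.FC(F)[CH:3]=[O:5]>>C[C@:2]12O[C@:7](C)([CH:4]=[CH:1]1)[O:5][C@H:3]2C(F)F`. Two bonds form, C2-C3 and C7-O5. C3-O5 drops to a single bond, C2-C1 and C4-C7 each drop to a single bond, and C1-C4 rises to a double bond.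

The forecaster reasoned that the furan would supply the filled orbital and the aldehyde the empty one. It reasoned that a group lowering that empty orbital would lower the barrier. It thought difluoromethyl would pull electrons through the sigma bonds alone and give the carbonyl nothing back. The forecaster reasoned that the oxazol-2-yl ring would withdraw electrons too, but it thought conjugation would steady the starting aldehyde. That conjugation was expected to be partly sacrificed on the way to the transition state. The forecaster expected the difluoromethyl aldehyde to have the lower barrier and guessed a size for the gap.

Energies are given in electronic energy at ωB97M-V/def2-TZVP//B3LYP-D3(BJ)/def2-SVP in the gas phase and a barrier is counted from the separated molecules, unless something else is named. The order of the two barriers: the blind forecast that the difluoromethyl member would have the lower barrier holds: the barrier in electronic energy above the separated molecules at ωB97M-V/def2-TZVP//B3LYP-D3(BJ)/def2-SVP in the gas phase for the difluoromethyl member, 15.5 kcal/mol, is lower than that for the oxazol-2-yl member, 17.5 kcal/mol. The blind forecast of 3.0 kcal/mol for the gap by which the difluoromethyl member would lie below the other, both barriers taken in electronic energy above the separated molecules at ωB97M-V/def2-TZVP//B3LYP-D3(BJ)/def2-SVP in the gas phase, came out 1.0 kcal/mol too large, which counts as a hit. Read as one change of group on C3, the barrier in electronic energy above the separated molecules at ωB97M-V/def2-TZVP//B3LYP-D3(BJ)/def2-SVP in the gas phase of the oxazol-2-yl member lies 2.0 kcal/mol above that of the difluoromethyl member.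

Now the transition states. The bond orders are of Wiberg's kind, in the IAO basis, at B3LYP-D3(BJ)/def2-SVP. In the calculation the reacting atoms form a ring of six atoms in each member, exo in each. The group stands on C3. The bond to ask about next is C2-C3, the new bond at that atom. The two members are about the same in the mean share of their change in bond order that the two forming bonds have made and the share of its change in bond order that C2-C3 has made, all at the transition state. Within the difluoromethyl member, at the transition state of the difluoromethyl member, C2-C3 is further along than C7-O5. Then comes C7-O5, the new bond at the oxygen of the same carbonyl: the share of its change in bond order that C7-O5 has made at the transition state of the oxazol-2-yl member, 46%, is larger than that at the transition state of the difluoromethyl member, 37%. On how evenly the two new bonds change, the synchronicity at the transition state of the oxazol-2-yl member, 0.85, is larger than that at the transition state of the difluoromethyl member, 0.76. The transition state is central in both members.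

At the far end of the step, the reaction energy in electronic energy between the separate, relaxed molecules of the two sides at ωB97M-V/def2-TZVP//B3LYP-D3(BJ)/def2-SVP in the gas phase for the difluoromethyl member, -8.0 kcal/mol, is lower than that for the oxazol-2-yl member, -3.0 kcal/mol. The method that built the geometries has its own pair of barriers: the barrier in electronic energy above the separated molecules at B3LYP-D3(BJ)/def2-SVP in the gas phase for the difluoromethyl member, 13.1 kcal/mol, is lower than that for the oxazol-2-yl member, 17.8 kcal/mol.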